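Note to self, on one saddle point and the several numbers called its barrier. Bonds to track in `CO[C:2]1=[N:4][C@H:9](c2ccccc2)[CH2:7]1>>CO[C:2](/[N:4]=[CH:9]\c1ccccc1)=[CH2:7]`: C7-C9 breaks, C7-C2 rises to a double bond, N4-C9 rises to a double bond, and C2-N4 drops to a single bond. The reactant carries a four-membered ring, with a methoxy group on one ring carbon and a phenyl group on another. The product is an open chain: C7 is a methylene end on C2, which keeps the methoxy group, and N4 links C2 to C9, which keeps the phenyl group.

As drawn, from left to right, this step is a four-electron ring opening of a 1-azetine.

Three questions for these notes. How high is the climb from the reactant to the saddle point? What does that same saddle point come to when the energy method changes and the structures stay put? And where does the step end relative to where it began?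

The convention for what comes next: unless something else is named, an energy here is an electronic energy at ωB97M-V/def2-TZVP on geometries from B3LYP-D3(BJ)/def2-SVP in the gas phase, and a barrier is counted from the reactant at its lowest located minimum. The step needs a barrier of 42.2 kcal/mol in electronic energy above the reactant at its lowest located minimum at ωB97M-V/def2-TZVP//B3LYP-D3(BJ)/def2-SVP in the gas phase.

Now I keep the structures and change only the method that prices them. With the saddle point and the minima on both sides kept as optimised at B3LYP-D3(BJ)/def2-SVP, the barrier in electronic energy above the reactant at its lowest located minimum in the gas phase comes to 36.5 kcal/mol at B3LYP-D3(BJ)/def2-SVP, 41.9 kcal/mol at M06-2X/6-311+G(d,p), 40.9 kcal/mol at PBE0-D3(BJ)/def2-SVP, 42.9 kcal/mol at ωB97X-D/def2-TZVP and 42.2 kcal/mol at ωB97M-V/def2-TZVP.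

The reference for the shifts is the level that supplied the geometries, and I write them down one at a time for later. In electronic energy in the gas phase, the change from B3LYP-D3(BJ)/def2-SVP to M06-2X/6-311+G(d,p)//B3LYP-D3(BJ)/def2-SVP raises the barrier, counted from the reactant at its lowest located minimum, by 5.4 kcal/mol. For the second comparison, in electronic energy in the gas phase, the change from B3LYP-D3(BJ)/def2-SVP to PBE0-D3(BJ)/def2-SVP//B3LYP-D3(BJ)/def2-SVP raises the barrier, counted from the reactant at its lowest located minimum, by 4.4 kcal/mol. And for the third, in electronic energy in the gas phase, the change from B3LYP-D3(BJ)/def2-SVP to ωB97X-D/def2-TZVP//B3LYP-D3(BJ)/def2-SVP raises the barrier, counted from the reactant at its lowest located minimum, by 6.4 kcal/mol.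

That leaves the last question, the far end of the path. The step ends with a reaction energy of 10.1 kcal/mol in electronic energy between the minima at the two ends of the path at ωB97M-V/def2-TZVP//B3LYP-D3(BJ)/def2-SVP in the gas phase. The path also carries a reaction energy of 4.4 kcal/mol in electronic energy between the minima at the two ends of the path at B3LYP-D3(BJ)/def2-SVP in the gas phase.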